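A: The forecaster saw the structures, the bonds that change, the level, the medium and what was asked. It saw no number of the calculation: no energy, no length, no bond order.

B: Then show me the drawing it had.

A: The step is `C[N:3]([C:7](C(F)F)=[O:9])[Si:2](C)(C)C>>C/[N:3]=[C:7](\C(F)F)[O:9][Si:2](C)(C)C`.

As drawn, from left to right, this step is a 1,3-shift of a silyl group from nitrogen to oxygen.

B: Read me the atoms.

A: On the left, Si2 carries three methyl groups and is bonded to N3. N3 also carries a methyl group and is joined to C7. C7 carries the difluoromethyl group and a double bond to O9. On the right, Si2 is bonded to O9, and N3 is doubly bonded to C7. Silicon keeps its three methyl groups on both sides, the methyl group stays on N3, and the difluoromethyl group stays on C7. No atom carries a formal charge on either side.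

B: And the bonds that change?

A: Si2-O9 forms and Si2-N3 breaks. N3-C7 rises to a double bond, and C7-O9 drops to a single bond.

B: What did the forecaster make of that?

A: The forecaster pictured silicon bridging N3 and O9 at the transition state. It expected silicon to become five-coordinate there. The forecaster reasoned that silicon would accept such a hypervalent arrangement readily. It expected the barrier to stay below that of a purely carbon-centred shift.

B: What role did it give the substituents?

A: The forecaster thought that the difluoromethyl group would pull electron density from C7. It reasoned that the step should then be close to thermoneutral. The forecaster argued that this would keep the transition state roughly midway. It judged that the methyl groups would leave the nature of the step unchanged.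

B: How did it get from there to the geometry?

A: The forecaster mistakenly assumed that the two bonds to silicon were of similar strength, though an Si-O bond is as a rule markedly stronger than an Si-N bond. It concluded that both should be stretched to a comparable degree. The balance of the two partial bonds should mark the transition state as central.

B: Now the calculation. Is there a proper saddle point?

A: The optimised structure has a single imaginary frequency of 198i cm-1. Si2-O9 makes up 62% of the stretching of the two forming and breaking bonds in the imaginary mode, and Si2-N3 makes up 38% of the stretching of the two forming and breaking bonds in the imaginary mode. Along the path the bonds change in one stage.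

B: Take the bond that breaks. How long is it?

A: The calculation has Si2-N3 at 1.82 Å at the reactant end of the path and Si2-N3 at 2.07 Å at the transition state. The forecast of 2.05 Å for Si2-N3 came out 0.02 Å too short, which counts as a hit.

B: And the bond on the oxygen side?

A: The computed structure has Si2-O9 at 2.02 Å. The forecast of 1.95 Å for Si2-O9 came out 0.07 Å too short, which counts as a hit. The minimum beyond it has Si2-O9 at 1.73 Å at the product end of the path.

B: Lengths are one measure. How far have the bonds come by their electrons?

A: Here, by bond order is meant the Wiberg bond order in the IAO basis, by charge the IAO charge, at B3LYP-D3(BJ)/def2-SVP. The two bonds at silicon carry a bond order of 0.39 for Si2-O9 at the transition state and a bond order of 0.43 for Si2-N3. The two bonds at C7 carry a bond order of 1.56 for N3-C7 and a bond order of 1.32 for C7-O9. Si2-O9 stands at 55% of its change in bond order, and Si2-N3 stands at 43% of its change in bond order. On average the two forming and breaking bonds stand at 49% of their change in bond order, and the structure has a synchronicity of 0.88 at the transition state. The blind forecast that the transition state would be central holds: the transition state is central.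

B: That leaves the energies. What is the reference?

A: Barriers are counted from the minimum at the reactant end of the path; unless something else is named they are given in free energy (low modes after Grimme, 1 atm), in the gas phase, at ωB97M-V/def2-TZVP//B3LYP-D3(BJ)/def2-SVP. Between the two ends, the step carries a reaction energy in free energy (low modes after Grimme, 1 atm) between the minima at the two ends of the path at ωB97M-V/def2-TZVP//B3LYP-D3(BJ)/def2-SVP in the gas phase that comes to 1.7 kcal/mol.

B: What does a continuum medium do to the climb?

A: Going from the gas phase to the SMD (solvation model based on density) continuum model of acetonitrile at B3LYP-D3(BJ)/def2-SVP, in electronic energy, moves the barrier, counted from the reactant at its lowest located minimum, by 0.5 kcal/mol, which counts as about the same. Next, going from the gas phase to the SMD (solvation model based on density) continuum model of toluene at B3LYP-D3(BJ)/def2-SVP, in electronic energy, moves the barrier, counted from the reactant at its lowest located minimum, by 0.2 kcal/mol, which counts as about the same.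

B: And the height itself, across the functionals?

A: With the saddle point and the minima on both sides kept as optimised at B3LYP-D3(BJ)/def2-SVP, the barrier in free energy (low modes after Grimme, 1 atm) above the minimum at the reactant end of the path in the gas phase comes to 19.8 kcal/mol at B3LYP-D3(BJ)/def2-SVP, 19.4 kcal/mol at B3LYP-D3(BJ)/def2-TZVP, 19.9 kcal/mol at ωB97X-D/def2-SVP, 19.2 kcal/mol at ωB97X-D/def2-TZVP and 17.8 kcal/mol at ωB97M-V/def2-TZVP. The blind forecast of 23.0 kcal/mol for the barrier in free energy (low modes after Grimme, 1 atm) above the minimum at the reactant end of the path at ωB97M-V/def2-TZVP//B3LYP-D3(BJ)/def2-SVP in the gas phase came out 5.2 kcal/mol too high.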